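A forecaster working blind has the structures before it, the bonds that change and the question put to it, and it has no number from the calculation. The reaction in question is `CO[C:3](=O)[CH-:7]S(C)(=O)=O.N#C/[CH:1]=[CH:5]\C#N>>CO[C:3](=O)[C@H:7](S(C)(=O)=O)[C@H:1](C#N)[CH:5]=C=[N-]`. The step drawn here, read from left to right, is a conjugate addition to an unsaturated nitrile. Partner A is `CO[C:3](=O)[CH-:7]S(C)(=O)=O`, which bears C3 and C7, and partner B is `N#C/[CH:1]=[CH:5]\C#N`, which bears C1 and C5.

As drawn, C7 carries the formal negative charge and stands between the ester carbon C3 and the methylsulfonyl group. C1 and C5 are the two alkene carbons, and each bears one cyano group, the two groups being drawn cis across the double bond. One bond forms, C7-C1, and no bond breaks. C1-C5 drops to a single bond. In the product C5 is doubly bonded to the carbon of its cyano group, the carbon-nitrogen triple bond of that group has dropped to a double bond, and the nitrogen of that group bears the negative charge.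

The forecaster reasoned that the two strong withdrawing groups on C7 would temper the carbanion, so the barrier should not be tiny. It expected the two cyano groups to make partner B an extremely good acceptor. In the forecaster's view the charge arriving at C5 should spread onto the cyano nitrogen. The forecaster reasoned that an anion meeting a neutral molecule should build up little charge separation along the way. The forecaster also expected a free-energy penalty for bringing two molecules together. The forecaster concluded that the tempered carbanion and the strong acceptor should be weighed against each other in one figure for the barrier.

The geometry was argued from the same two partners. The forecaster expected C7-C1 to be still long at the transition state, well before the length of a finished single bond. It reasoned that a stabilized, less reactive nucleophile should shift the transition state somewhat later than a bare carbanion would. It also reasoned that the strong acceptor should keep the transition state from being truly late. The forecaster concluded that the position should be central.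

The calculation locates a saddle point between the two sides of the step, with a single imaginary frequency of 367i cm-1. Unless something else is named, an energy here is a free energy (harmonic, 1 M) at ωB97M-V/def2-TZVP on geometries from B3LYP-D3(BJ)/ma-def2-SVP (with p functions on hydrogen) in a conductor-like polarizable continuum model of dimethyl sulfoxide and a barrier is counted from the separated molecules; the geometries were optimised in that medium too. For the climb to that saddle point, the calculation gives a 17.0 kcal/mol barrier at ωB97M-V/def2-TZVP//B3LYP-D3(BJ)/ma-def2-SVP (with p functions on hydrogen) in a conductor-like polarizable continuum model of dimethyl sulfoxide, in free energy (harmonic, 1 M), above the separated molecules. The blind forecast of 13.0 kcal/mol for the barrier in free energy (harmonic, 1 M) above the separated molecules at ωB97M-V/def2-TZVP//B3LYP-D3(BJ)/ma-def2-SVP (with p functions on hydrogen) in a conductor-like polarizable continuum model of dimethyl sulfoxide was 4.0 kcal/mol too low. The step as a whole carries a reaction energy of 2.4 kcal/mol at ωB97M-V/def2-TZVP//B3LYP-D3(BJ)/ma-def2-SVP (with p functions on hydrogen) in a conductor-like polarizable continuum model of dimethyl sulfoxide, in free energy (harmonic, 1 M), between the separate, relaxed molecules of the two sides.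

What does reaching that structure ask of each partner? Once the saddle point is split into its two partners, the electronic distortion energy of partner B at B3LYP-D3(BJ)/ma-def2-SVP (with p functions on hydrogen) in a conductor-like polarizable continuum model of dimethyl sulfoxide, 13.2 kcal/mol, is larger than that of partner A, 5.9 kcal/mol. Set against these costs stands an electronic interaction energy of -17.9 kcal/mol between the two distorted partners at the transition state at B3LYP-D3(BJ)/ma-def2-SVP (with p functions on hydrogen) in a conductor-like polarizable continuum model of dimethyl sulfoxide.

How long is the forming bond at that point? The optimised structure has C7-C1 at 2.03 Å at the transition state. The forecast of 2.20 Å for C7-C1 was 0.17 Å too long. Next on the path comes C7-C1 at 1.57 Å at the product end of the path.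

The electronic picture needs its own convention. Charges are IAO charges and bond orders are Wiberg bond orders in the IAO basis, at B3LYP-D3(BJ)/ma-def2-SVP (with p functions on hydrogen). Along the path the bonds change in one stage. The path opens with C7 with a charge of -0.69 e at the reactant end of the path beside C1 with a charge of -0.12 e. The saddle point then has C7 with a charge of -0.49 e at the transition state beside C1 with a charge of -0.10 e.

How far has the step come at the saddle point? The structure carries C7-C1 with a bond order of 0.50, alongside C1-C5 with a bond order of 1.31 and C3-C7 with a bond order of 1.09. C7-C1 has covered 53% of the way to its product bond order. The blind forecast that the transition state would be central holds: the saddle point is central.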